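I start from the drawing: `CC[C:2]#[N+:5][N-:3]C.CO/[CH:8]=[CH:4]/C>>CC[C:2]1=[N:5][N:3](C)[C@@H:8](OC)[C@@H:4]1C`. Partner A is `CC[C:2]#[N+:5][N-:3]C`, which bears C2, N3 and N5, and partner B is `C/[CH:4]=[CH:8]/OC`, which bears C4 and C8. What sits on the reacting atoms? C2 carries an ethyl group. N3 carries a methyl group. N5 stands between them and carries no group. C8 carries a methoxy group. C4 carries a methyl group. I note the formal charges too: plus on N5, minus on N3.

Which bonds must change? Two bonds form: C2-C4 and N3-C8. C4-C8 drops to a single bond. C2-N5 is drawn triple on the left and double on the right. The new ring holds C2, N5, N3, C8 and C4, five atoms. The step drawn here, read from left to right, is a 1,3-dipolar cycloaddition of a nitrile imine to an alkene.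

A forecaster reasoned from these structures alone. One would expect the methoxy group on C8 to push electron density onto C4. The forecaster reasoned that C4 should be the nucleophilic end of partner B. It reasoned that C2 should be the electrophilic end of partner A. The forecaster concluded that the contact between C4 and C2 should dominate. It expected C2-C4 to be further along than N3-C8 at the transition state. It expected N3-C8 to stay long there. The forecaster mistakenly assumed that a forming carbon-nitrogen distance should be longer for the same progress, though a carbon-nitrogen single bond is in fact shorter than a carbon-carbon one. The forecaster thought that partner A should be reactive and that partner B should suit it. It judged that the substituents on C2, C4 and C8 should cost something. The forecaster then guessed both distances and the barrier above the complex of the two partners.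

Now I go to the transition state. The optimised structure has a single imaginary frequency of 331i cm-1, and it has lengths of 2.27 Å for C2-C4 and 2.57 Å for N3-C8 at the transition state. I take the carbon-carbon contact. The forecast of 2.15 Å for C2-C4 was 0.12 Å too short, which counts as a hit. On the nitrogen side, the forecast of 2.55 Å for N3-C8 was 0.02 Å too short, which counts as a hit. Where do these two bonds finish? Next come C2-C4 at 1.52 Å at the product end of the path and N3-C8 at 1.46 Å.

How far has each bond come? The charges are IAO charges and the bond orders are of Wiberg's kind, in the IAO basis, at B3LYP-D3(BJ)/def2-SVP. I find a bond order of 0.25 for C2-C4 at the transition state and a bond order of 0.15 for N3-C8. C2-C4 has made 26% of its change in bond order, and N3-C8 has made 16% of its change in bond order. The bonds inside the partners show a bond order of 1.59 for C4-C8 and a bond order of 2.03 for C2-N5. Where does that place the saddle point? The two forming bonds have made 21% of their change in bond order on average. This is an early transition state. Along the path the bonds change in one stage.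

Now the sequence. Along the path N3-C8 lags behind C2-C4. The blind forecast that C2-C4 would be further along than N3-C8 at the transition state has the numbers leaning in its favour: they put C2-C4 ahead, though not by enough on every measure for a firm call.

Which partner gives electrons? Partner B has given up 0.05 e of charge at the transition state, and partner A has taken up 0.05 e of charge at the transition state. The frontier orbitals come next. The gap from the HOMO of partner B to the LUMO of partner A at B3LYP-D3(BJ)/def2-SVP, 5.7 eV, is smaller than the gap from the HOMO of partner A to the LUMO of partner B at B3LYP-D3(BJ)/def2-SVP, 6.8 eV.

How high is the climb? The level is ωB97M-V/def2-TZVP//B3LYP-D3(BJ)/def2-SVP in the gas phase, the energies are given in electronic energy and a barrier is counted from the complex of the two partners, unless something else is named. The calculation gives a 12.9 kcal/mol barrier at ωB97M-V/def2-TZVP//B3LYP-D3(BJ)/def2-SVP in the gas phase, in electronic energy, above the complex of the two partners. The blind forecast of 12.0 kcal/mol for the barrier in electronic energy above the complex of the two partners at ωB97M-V/def2-TZVP//B3LYP-D3(BJ)/def2-SVP in the gas phase was 0.9 kcal/mol too low, which counts as a hit. Where does the step end? I land on a -66.8 kcal/mol reaction energy at ωB97M-V/def2-TZVP//B3LYP-D3(BJ)/def2-SVP in the gas phase, in electronic energy, between the minima at the two ends of the path.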